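Which bonds have to be made and broken in `COC(=O)[C:3]1=[C:5](c2cc(F)cc(F)c2)[N:6](C)[C:1](=[O:8])[C:2]1=[O:9]>>COC(=O)[C:3](/[C:5](c1cc(F)cc(F)c1)=[N:6]/C)=[C:2]=[O:9].[C-:1]#[O+:8]`? Two break, N6-C1 and C1-C2, and none is made. As drawn, from left to right, this step is a loss of carbon monoxide from a pyrrole-2,3-dione to an imidoylketene.

What is the reactant? Its five-membered ring runs C1, C2, C3, C5, N6 and back to C1. C1 carries O8 and C2 carries O9, so two carbonyl groups stand on neighbouring ring atoms, and N6 is bonded to the carbonyl carbon C1. What sits on the other ring atoms? N6 bears a methyl group, C5 bears a phenyl ring with a fluorine at each meta position, and C3 bears the methyl ester group. C3 and C5 share the ring's one carbon-carbon double bond.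

Now take C1 out. Both of its ring bonds go, so the ring opens and C1 departs with O8 as carbon monoxide, a molecule of those two atoms alone, joined by a triple bond as drawn. What is new in the other product? N6-C5 rises to a double bond, an imine with the methyl group on N6 and the aryl ring on C5. C3-C5 drops to a single bond, and C2-C3 rises to a double bond. C2 now bears C3 and O9 alone: you can read the ketene there, on C3 beside the imine carbon C5.

Barriers from the reactant at its lowest located minimum, in electronic energy, in the gas phase, on geometries optimised at B3LYP-D3(BJ)/def2-SVP. This step's barrier is 44.7 kcal/mol at B3LYP-D3(BJ)/def2-SVP and 41.7 kcal/mol at ωB97M-V/def2-TZVP: it moves by -3.0 kcal/mol. Eight of ten of the 218 steps of its class computed alike show a move between -3.5 kcal/mol and -1.5 kcal/mol, with a median of -2.7 kcal/mol: this step lies inside that span. What carries over to a next step computed alike is the barrier at B3LYP-D3(BJ)/def2-SVP plus the class's median, with an allowance of 1.2 kcal/mol, as an estimate of the barrier at ωB97M-V/def2-TZVP: eight of ten or more of the counted steps lay inside. With nothing added this step's barriers at B3LYP-D3(BJ)/def2-SVP and at ωB97M-V/def2-TZVP lie 3.0 kcal/mol apart; with the median added the sum reads 42.0 kcal/mol and misses by 0.3 kcal/mol: within the allowance. This step is itself among the 218 steps counted.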